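The question asks how high the barrier of the step `C[C:4](=[CH2:7])[CH2:6]N.C[N:9]=[CH2:3]>>C[N:9]([CH3:3])[CH2:7]/[C:4](C)=[CH:6]/N` comes out at each level of theory applied to one set of geometries.

At the saddle point the reacting atoms form a ring of six atoms: H6, C3, N9, C7, C4 and C6. In `[CH2:7]=[C:4](C)[CH2:6]N`, C6 carries the amino group and H6, and C7 is the methylene end of the double bond to C4. In `[CH2:3]=[N:9]C`, C3 and N9 are joined by a double bond. Across the step, the C6-H6 bond breaks, and two bonds form: C3-H6 and C7-N9. C4-C6 rises to a double bond, and both C7-C4 and C3-N9 drop to a single bond. The drawn product `C/[C:4](=[CH:6]\N)[CH2:7][N:9](C)[CH3:3]` has N9 bonded to three carbon atoms, and the amino group stands on C6, one end of the double bond.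

The saddle point and the minima on both sides were optimised at B3LYP-D3(BJ)/def2-SVP, and each other level named here is a single point on those geometries. Three questions are open. How high is the barrier at the level of the geometries? What does the dispersion term contribute to it? What do the other levels give for this saddle point, and what is each shift against the geometry's own level?

Unless something else is named, an energy here is an electronic energy at B3LYP-D3(BJ)/def2-SVP in the gas phase, and a barrier is counted from the separated molecules. For this step the calculation gives a 31.7 kcal/mol barrier in electronic energy above the separated molecules at B3LYP-D3(BJ)/def2-SVP in the gas phase. The single point with the dispersion term removed yields a 38.2 kcal/mol barrier in electronic energy above the separated molecules at B3LYP/def2-SVP//B3LYP-D3(BJ)/def2-SVP in the gas phase. At B3LYP-D3(BJ)/def2-SVP, in electronic energy, the D3(BJ) dispersion term lowers the barrier, counted from the separated molecules, by 6.5 kcal/mol.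

The two remaining levels differ from the geometry's own level in both functional and basis set. One of them yields a 40.8 kcal/mol barrier in electronic energy above the separated molecules at M06-2X/def2-TZVP//B3LYP-D3(BJ)/def2-SVP in the gas phase. In electronic energy in the gas phase, the change from B3LYP-D3(BJ)/def2-SVP to M06-2X/def2-TZVP//B3LYP-D3(BJ)/def2-SVP raises the barrier, counted from the separated molecules, by 9.1 kcal/mol. The other single point comes to a 42.0 kcal/mol barrier in electronic energy above the separated molecules at ωB97M-V/def2-TZVP//B3LYP-D3(BJ)/def2-SVP in the gas phase. In electronic energy in the gas phase, the change from B3LYP-D3(BJ)/def2-SVP to ωB97M-V/def2-TZVP//B3LYP-D3(BJ)/def2-SVP raises the barrier, counted from the separated molecules, by 10.3 kcal/mol.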